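Take `CC[NH+:5](CC)[BH3-:2].O=[C:7]=[O:9]>>CC[N:5](CC)[BH2:2].O=[CH:7][OH:9]`: the bonds to make are H2-C7 and H5-O9, and the bonds to break are B2-H2 and H5-N5. For a synthetic chemist this starts as plain bookkeeping of atoms. On the left stands an amine-borane adduct, `[BH3-:2][NH+:5](CC)CC`, with two ethyl groups and one hydrogen on N5 and three hydrogens on B2. As drawn, N5 carries the positive formal charge and B2 the negative one. The other reactant is carbon dioxide, `O=[C:7]=[O:9]`, with C7 doubly bonded to O9 and to a second, unlabelled oxygen.

Two hydrogens have to find new homes. H2 leaves B2 and ends up on C7. H5 leaves N5 and ends up on O9. With the former H2 on C7 and the former H5 on O9, C7-O9 drops to a single bond, while C7 keeps its double bond to the unlabelled oxygen. That carbon end is now formic acid, `O=CO`. The other product is `[BH2:2][N:5](CC)CC`: N5 keeps its two ethyl groups and its bond to B2, B2 keeps two hydrogens, and the two formal charges are gone from the drawing. Both hydrogens move in the same step, one from each end of the boron-nitrogen pair. How high is the saddle point for that hand-over?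

Each number in a solvent rests on single points at the gas-phase geometries, in electronic energy at B3LYP-D3(BJ)/def2-SVP, and is set against the gas phase; the barrier is counted from the complex of the two partners; up to 0.5 kcal/mol counts as about the same. For this transfer of H2 and H5 the calculation finds a barrier of 23.5 kcal/mol in the gas phase. In acetonitrile the conductor-like model raises the barrier by 0.5 kcal/mol and SMD raises it by 1.6 kcal/mol: the first counts as about the same as in the gas phase. In toluene the conductor-like model raises the barrier by 0.3 kcal/mol and SMD raises it by 0.3 kcal/mol: both count as about the same as in the gas phase. In the conductor-like model the barrier comes out about the same in acetonitrile and in toluene: 0.2 kcal/mol apart. Charges are IAO charges. The named atoms as drawn are boron B2, nitrogen N5, carbon C7, oxygen O9 and the hydrogens H2 and H5, and at them H2-C7 and H5-O9 form, B2-H2 and H5-N5 break, and C7-O9 drops to a single bond. Signs aside, the named atoms bear 0.29 e less charge at the transition state than at the reactant end of the path. In every 100 steps computed alike whose named atoms bear over 0.10 e less charge, signs aside, at the transition state, acetonitrile in the conductor-like model lowers the barrier in 31, raises it in 34 and leaves it about the same in 35: this step belongs to the 35 with about the same barrier; in SMD acetonitrile raises this step's barrier.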